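Which bonds change in the step `c1cncc([C:3](c2cccnc2)=[CH:5][CH2:9][N:4]=[N+:8]=[N-:1])c1>>c1cncc([C:3](c2cccnc2)([N:1]=[N+:8]=[N-:4])[CH:5]=[CH2:9])c1`, and what sits at the atoms that react? The bond to be made is N1-C3 and the bond to be broken is N4-C9. The step drawn here, read from left to right, is a [3,3]-sigmatropic shift of an allylic azide (Winstein rearrangement). The reactant, `[N-:1]=[N+:8]=[N:4][CH2:9][CH:5]=[C:3](c1cccnc1)c1cccnc1`, is an organic azide whose three-nitrogen chain N4, N8, N1 is attached through N4 to the methylene carbon C9. C9 is joined to C5, a carbon bearing one hydrogen, and C5 is joined by a double bond to C3. C3 bears no hydrogen: it carries two pyridine rings, each a six-membered ring with one nitrogen atom, attached through a ring carbon that has one ring carbon between it and the ring nitrogen. The azide chain is drawn with two double bonds, with a formal positive charge on N8 and a formal negative charge on the terminal atom N1. In the product, `[CH2:9]=[CH:5][C:3]([N:1]=[N+:8]=[N-:4])(c1cccnc1)c1cccnc1`, the azide chain is attached to C3 through N1, and the formal negative charge stands on the terminal atom N4. C5-C3 drops to a single bond, and C9-C5 rises to a double bond. C9 is a terminal methylene carbon of the new alkene. C3 in the product carries N1, C5 and the two pyridine rings. The two rings on C3 are alike as drawn, so C3 is no stereocentre. As its zero a barrier has the reactant at its lowest located minimum; nothing was optimised in a solvent model: the gas-phase geometries are kept, and the energy in such a model is computed on them as they are; barriers are told in electronic energy, at B3LYP-D3(BJ)/def2-SVP. From the gas phase to a conductor-like polarizable continuum model of toluene this step's barrier goes from 25.6 kcal/mol to 25.1 kcal/mol: a change of -0.5 kcal/mol. With 140 steps of this class counted, the median shift of the barrier is -0.9 kcal/mol; eight of ten lie between -1.4 kcal/mol and -0.4 kcal/mol; this step is one of the counted; it lies within that span. When a further step of the class is taken up, its barrier in the gas phase less 0.9 kcal/mol stands for the one in the conductor-like model of toluene, the margin being 0.5 kcal/mol (so far does the span reach from its median); the margin is on the shift alone, not on how true the continuum model is; with 0.5 kcal/mol of margin on 0.9 kcal/mol, eight cases of ten share the sign of the shift, while its size runs from -1.4 kcal/mol to -0.4 kcal/mol. Worked through for this step, 25.6 kcal/mol less 0.9 kcal/mol equals 24.7 kcal/mol; in the conductor-like model of toluene the calculation finds 25.1 kcal/mol, and that leaves 0.4 kcal/mol, inside the margin; with nothing taken off the gap would be 0.5 kcal/mol.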